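The bonds to make and break are all in this drawing: `Fc1c(F)c(F)c([C@@:2]23[CH:8]=[CH:1][C@@H:9]([CH:4]=[CH:6]2)[CH2:7][CH2:10]3)c(F)c1F>>Fc1c(F)c(F)c(-[c:2]2[cH:8][cH:1][cH:9][cH:4][cH:6]2)c(F)c1F.[CH2:7]=[CH2:10]`. Two bonds break, C2-C10 and C9-C7, and no new link between separate atoms forms. Everything else is a change of bond order among atoms that stay joined. Read from the drawing, this is a retro-Diels-Alder reaction: the starting material is a bridged bicyclic diene, `Fc1c(F)c(F)c([C@]23C=C[C@H](C=C2)CC3)c(F)c1F`, and it comes apart into a biaryl and a small alkene.

C2 and C9 are the two bridgeheads. C2 carries the pentafluorophenyl group and C9 carries a hydrogen. Three bridges run between them. One runs through C8 and C1, with C8-C1 drawn as a double bond. The second runs through C6 and C4, with C4-C6 drawn as a double bond. The third is saturated: two methylene groups, C10 attached to C2 and C7 attached to C9, joined by the single bond C7-C10.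

Cut C2-C10 and C9-C7 and the saturated bridge leaves as a unit. C7-C10 rises to a double bond, and that unit is ethylene, `C=C`. Each bridgehead is then left with three neighbours, so each needs a share in a ring double bond. The ring C2, C8, C1, C9, C4, C6 has six members and supplies that share: C2-C8, C2-C6, C1-C9 and C9-C4 gain double-bond character, and C8-C1 and C4-C6, double as drawn in the reactant, become bonds of a new phenyl ring. The product is `Fc1c(F)c(F)c(-[c:2]2[cH:8][cH:1][cH:9][cH:4][cH:6]2)c(F)c1F`, with the pentafluorophenyl group still on C2 and its bonds as drawn.

How high is the barrier to shedding ethylene from this bicycle? No structure was relaxed in a solvent: each number there rests on single points at the gas-phase geometries and is set against the gas phase; energies are electronic, at B3LYP-D3(BJ)/def2-SVP, the barrier counted from the minimum at the reactant end of the path; 0.5 kcal/mol or less counts as about the same. For this step the calculation arrives at a barrier of 24.9 kcal/mol in the gas phase. In the conductor-like model acetonitrile lowers the barrier by 0.4 kcal/mol and toluene lowers it by 0.2 kcal/mol: both count as about the same as in the gas phase. In SMD acetonitrile raises the barrier by 0.1 kcal/mol and toluene raises it by 0.3 kcal/mol: both count as about the same as in the gas phase. The conductor-like model and SMD lie within 0.5 kcal/mol of each other in the barrier, for each solvent. Charges are IAO charges. The labelled atoms are C2, C8, C1, C9, C4 and C6 of the diene ring and C7 and C10 of the saturated bridge: C2-C10 and C9-C7 break, C7-C10 rises to a double bond, C2-C8, C2-C6, C1-C9 and C9-C4 gain double-bond character, and C8-C1 and C4-C6 become bonds of the new phenyl ring. Signs aside, the labelled atoms bear about as much charge at the transition state as at the reactant end of the path. In every 100 steps computed alike whose labelled atoms bear about as much charge, signs aside, at the transition state, acetonitrile in the conductor-like model lowers the barrier in 51, raises it in 16 and leaves it about the same in 33: this step belongs to the 33 with about the same barrier; in SMD acetonitrile leaves this step's barrier about the same. This step's gas-phase barrier is better taken from ωB97M-V/def2-TZVP, which on the same geometries gives 32.2 kcal/mol.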